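`C[C@:8](O)([CH2:9][CH:7]=[CH2:4])[CH:3]=[CH2:2]>>C/[C:8](O)=[CH:3]\[CH2:2][CH2:4][CH:7]=[CH2:9]`

`C[C@:8](c1ccccc1)([CH2:9][CH:7]=[CH2:4])[CH:3]=[CH2:2]>>C/[C:8](c1ccccc1)=[CH:3]\[CH2:2][CH2:4][CH:7]=[CH2:9]`

The two reactions drawn here belong to one class: read from left to right, each is a Cope rearrangement.

Both reactions share one carbon frame: a chain of six carbons, running C4, C7, C9, C8, C3, C2, with a double bond at each end. C8 is a fully substituted carbon in that chain. It carries a methyl group, a vinyl arm made of C3 and C2, and an allyl arm made of C9, C7 and C4. In the hydroxy member and the phenyl member alike, C4-C2 forms between the two chain ends and C9-C8 breaks. In the same step, C7-C9 rises to a double bond, C8-C3 rises to a double bond, and C4-C7 and C3-C2 each drop to a single bond. The one group that is changed sits on C8: a hydroxy group in the hydroxy member, a phenyl ring in the phenyl member. It stands directly on a reacting atom, at one end of the bond that breaks, and outside the chain of six. The hydroxy member gives an enol, with the hydroxy group and the methyl group on C8 of the new C8-C3 double bond. The phenyl member gives the matching alkene, with the phenyl ring in that place. Each product ends in a terminal double bond between C7 and C9.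

Both members' barriers are counted from the reactant at its lowest located minimum; each structure is optimised at B3LYP-D3(BJ)/def2-SVP, and the harmonic frequencies are computed on it at the same level; all barriers here come from one level, B3LYP-D3(BJ)/def2-SVP, in the gas phase; gaps of 1.0 kcal/mol or less are left uncalled; the free energies are for 298.15 K, each molecule taken as an ideal gas at 1 atm.

In electronic energy one finds a barrier of 32.3 kcal/mol for the hydroxy member and of 29.9 kcal/mol for the phenyl member; the gap is 2.4 kcal/mol, and the lower barrier is the phenyl member's.

The hydroxy member comes to a barrier of 32.4 kcal/mol in free energy, the phenyl member to one of 30.1 kcal/mol, a gap of 2.3 kcal/mol with the phenyl member as the lower.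

The barriers move by +0.1 kcal/mol for the hydroxy member and by +0.2 kcal/mol for the phenyl member between electronic energy and free energy; taken as the phenyl member's barrier less the hydroxy member's, the gap is -2.4 kcal/mol in electronic energy and -2.3 kcal/mol in free energy, a move of 0.1 kcal/mol.

Over 249 counted pairs, made of 192 reactions of this class, the sizes of the moves have these medians: 0.7 kcal/mol for a barrier, 0.4 kcal/mol for a gap; for eight of ten gaps the move is 0.7 kcal/mol or less; of the 150 pairs whose gap is called in electronic energy, the order is kept in free energy by 139, turned round by none and too close to call for 11; this pair is one of those counted.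

When a further pair of the class is taken up, the estimate of the gap in free energy is the gap in electronic energy, to within 0.7 kcal/mol in eight cases of ten; a single barrier moves further, though by less than twice as much: 0.7 kcal/mol in the median against 0.4 kcal/mol; what is counted is how the change of the kind of energy carries through a pair, not the error of the harmonic treatment.

For this pair the gap's move is 0.1 kcal/mol: within the 0.7 kcal/mol of eight in ten; the phenyl member has the lower barrier in electronic energy and in free energy alike: the order holds.

How often such an estimate holds was counted on some computed cases of the class; for further cases it may hold less often.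

Outside that comparison, for steps of this kind the more reliable ωB97M-V/def2-TZVP puts the electronic barrier about 7 kcal/mol higher than B3LYP-D3(BJ)/def2-SVP does.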